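How close can anyone get to this barrier and this transition state from the drawn structures alone?

Let us take it slowly, beginning with what the forecaster had in front of it and what it lacked. It could see the structures, the bonds that change, the level and the medium, and it saw no number of the calculation. You can start from the same place: `CCC[c:9]1[n:10][n:1][cH:4][n:2][n:6]1.[CH:3]#[CH:8]>>CCC[C@:9]12[N:10]=[N:1][C@H:4]([N:2]=[N:6]1)[CH:8]=[CH:3]2`. The step drawn here, read from left to right, is a Diels-Alder reaction of an azine with an alkyne. Partner A is `CCC[c:9]1[n:10][n:1][cH:4][n:2][n:6]1`, which bears N1, N2, C4, N6, C9 and N10, and partner B is `[CH:3]#[CH:8]`, which bears C3 and C8.

Read the drawing with me. The ring of partner A has six atoms, and its two carbons, C9 and C4, stand opposite each other with two nitrogens on either side. C9 bears the propyl group and C4 bears a hydrogen. The two carbons of partner B, C3 and C8, are joined by a triple bond and carry a hydrogen each. Two new bonds form, C9-C3 and C4-C8, and nothing is drawn as breaking. In the product C9 and C4 are linked by three bridges of two atoms each: N10 and N1, N6 and N2, C3 and C8. Each bridge is drawn with a double bond.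

The forecaster reasoned that the propyl group would make C9 the less eager carbon. It reasoned that C4 would be the more accessible carbon with only its hydrogen, so C4-C8 should be noticeably the shorter of the two forming bonds at the transition state. For the height of the climb, the forecaster thought that partner B would be a weak partner with no activating substituent of its own. It thought that the four ring nitrogens would activate partner A strongly. The forecaster inferred a figure for the barrier from these two points. The forecaster expected the step to release only a moderate amount of energy, so it concluded that the transition state would be central.

Now turn to the saddle point itself. The optimised structure has a single imaginary frequency of 499i cm-1. C9-C3 makes up 44% of the stretching of the two forming bonds in the imaginary mode, and C4-C8 makes up 56% of the stretching of the two forming bonds in the imaginary mode.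

Begin at the carbon with the propyl group. At the saddle point the calculation has C9-C3 at 2.19 Å at the transition state. The forecast of 2.32 Å for C9-C3 turned out 0.13 Å too long, which counts as a hit. Across the ring stands C4-C8 at 2.15 Å. As for the bond at C4, the forecast of 2.18 Å for C4-C8 turned out 0.03 Å too long, which counts as a hit. C9-C3 at the transition state, 2.19 Å, is longer than C4-C8, 2.15 Å. For comparison, the path ends with C9-C3 at 1.49 Å at the product end of the path and C4-C8 at 1.49 Å.

For the next step, note that the bond orders are of Wiberg's kind, in the IAO basis and the charges are IAO charges, at B3LYP-D3(BJ)/def2-SVP. How far have the two new bonds come by now? The saddle point shows C9-C3 with a bond order of 0.31 at the transition state and C4-C8 with a bond order of 0.33. The two forming bonds have made 31% of their change in bond order on average. The blind forecast that the transition state would be central does not hold: this is an early transition state. Along the path the bonds change in one stage, and C4-C8 and C9-C3 are about equally far along at the transition state. The links that become the two nitrogen bridges show N6-N2 with a bond order of 1.59 at the transition state and N10-N1 with a bond order of 1.59. The link between the carbons of partner B shows C3-C8 with a bond order of 2.56.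

Now for the energies. Unless the sentence names something else, read every energy as enthalpy at ωB97M-V/def2-TZVP on geometries from B3LYP-D3(BJ)/def2-SVP in the gas phase and every barrier as measured from the separated molecules. Between the orbitals of the two partners, the gap from the HOMO of partner A to the LUMO of partner B at B3LYP-D3(BJ)/def2-SVP, 7.4 eV, is larger than the gap from the HOMO of partner B to the LUMO of partner A at B3LYP-D3(BJ)/def2-SVP, 5.0 eV. Over the whole step the calculation gives a reaction energy of -38.1 kcal/mol at ωB97M-V/def2-TZVP//B3LYP-D3(BJ)/def2-SVP in the gas phase, in enthalpy, between the separate, relaxed molecules of the two sides.

Next, take the saddle apart into what each partner pays to reach its shape and what the contact between them returns. The 18.1 kcal/mol of electronic energy to distort partner A, the 8.9 kcal/mol of electronic energy to distort partner B and the electronic interaction energy of -13.2 kcal/mol between them add up to the barrier of 13.8 kcal/mol in electronic energy above the separated molecules at B3LYP-D3(BJ)/def2-SVP in the gas phase.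

The climb that your question began with comes out as a barrier of 18.0 kcal/mol at ωB97M-V/def2-TZVP//B3LYP-D3(BJ)/def2-SVP in the gas phase, in enthalpy, above the separated molecules. The blind forecast of 23.0 kcal/mol for the barrier in enthalpy above the separated molecules at ωB97M-V/def2-TZVP//B3LYP-D3(BJ)/def2-SVP in the gas phase turned out 5.0 kcal/mol too high.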